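Which groups sit on and next to the reacting atoms in `C[CH2:1][C@@:5](C)(N)[CH2:4][O:6]O>>C[CH2:1][CH2:4][C@@:5](C)(N)[O:6]O`? C5 carries four groups and no hydrogen: a methyl group, an amino group, an ethyl group attached through its methylene carbon C1, and the methylene carbon C4. C4 in turn carries O6, the inner oxygen of a hydroperoxy group. The reactant is an open chain with no ring.

What changes in this step is this: a carbon-carbon bond forms, a carbon-oxygen bond forms, a carbon-carbon bond breaks and a carbon-oxygen bond breaks; the class of this step holds steps that start from one molecule, taken from two public data sets and computed anew, that share one pattern of such changes with it.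

Membership goes by the changing bonds and by which of them share an atom, not by what else the molecule bears; the largest member has 10 non-hydrogen atoms.

Which bonds change, and between which atoms? C5-C1 breaks and C4-O6 breaks. C4-C1 forms and C5-O6 forms. The ethyl group passes from C5 to C4, the hydroperoxy group passes from C4 to C5, and the two trade places on neighbouring carbons.

What shape do the reacting atoms take on the way? At the saddle point, C1, C4, C5 and O6 make up a ring of four atoms.

What is new in the product `C[CH2:1][CH2:4][C@@:5](C)(N)[O:6]O`? C4 now bears C1 and stands at the start of a propyl chain on C5. C5 now bears O6 beside its amino and methyl groups, with nitrogen and oxygen on one carbon.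

Both barriers are electronic energies in the gas phase, counted from the minimum at the reactant end of the path, on geometries from B3LYP-D3(BJ)/def2-SVP.

This step's barrier reads 83.2 kcal/mol at M06-2X/def2-TZVP and 82.3 kcal/mol at ωB97M-V/def2-TZVP, a move by -0.9 kcal/mol.

In its class, 95 steps computed alike, the same change comes to -1.0 kcal/mol in the median and to between -2.8 kcal/mol and -0.1 kcal/mol in eight of ten: this step lies inside that span.

A median move of -1.0 kcal/mol is less than the scatter around it: the allowance counts for more than the median; for a next step computed alike expect the barrier at ωB97M-V/def2-TZVP within 1.8 kcal/mol of its barrier at M06-2X/def2-TZVP plus the class's median: of the steps counted, eight of ten or more bear that out.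

Taken as it is, this step's barrier at M06-2X/def2-TZVP misses the one at ωB97M-V/def2-TZVP by 0.9 kcal/mol; with the median added the sum reads 82.2 kcal/mol and misses by 0.1 kcal/mol: within the allowance.

This step is one of the 95 steps counted.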